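How high is the barrier for this step? Here is the drawing, with the start on the left and the end on the right: `[RhH2+:1]<-1(<-[P:6](C)(C)C)(<-[CH2:4]=[CH:2]1C[C@H](c1occc1)Nc1ccc(c(Cl)c1)Cl)(<-[P:3](C)(C)C)<-[OH]C>>[RhH+:1](<-[P:3](C)(C)C)(<-[OH]C)(<-[P:6](C)(C)C)[C@@H:2]([CH3:4])C[C@H](c1ccco1)Nc1ccc(Cl)c(c1)Cl`

The source of both geometries and energies is OrbMol v2 (a neural network potential). Reading the left side first, at the start Rh1 carries two trimethylphosphine ligands and methanol. The oxygen of that methanol is the atom on the metal, and the phosphorus atoms are P3 and P6. Rh1 also carries H1, a second hydrogen, and the alkene C2-C4, held side-on. C4 is the terminal carbon of that alkene. C2 leads through a methylene group to a carbon bearing a furan ring and an amine nitrogen, and that nitrogen carries a dichlorophenyl ring. These groups stay untouched through the step. The complex is a singly charged cation, taken without a counterion. What happens here is an insertion of an alkene into one rhodium-hydrogen bond of a cationic dihydride. On the right side, C2 is bonded to Rh1, and C4 has become a methyl group. C4-H1 forms, and Rh1-H1 and Rh1-C4 pass into an agostic contact.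

The drawing leaves a few things open. How is the alkene placed before anything moves? At the start the alkene is already lined up with the bond from Rh1 to H1. Does the metal let go of H1 at the end? At the end H1 and C4 are held by Rh1 in an agostic contact, which the drawing leaves out. Were other ligand arrangements tried? One arrangement of the ligands was computed.

Now the shape along the path. How far does H1 travel from the metal, and does the angle at H1 open? In the starting form Rh1-H1 is 1.57 Å, at the top of the barrier 1.61 Å, in the final form 1.84 Å. In the starting form the angle Rh1-H1-C4 is 75°, at the top of the barrier about 90°, in the final form 97°. What about the new bond? In the final form C4-H1 reads 1.19 Å. No length is given for C4-H1 in the transition state, where the method is less sure. Does the carbon framework stay on the metal? Rh1-C4 moves from 2.27 Å in the starting form to 2.24 Å at the top of the barrier and to 2.31 Å in the final form. At the top of the barrier Rh1-C2 is 2.17 Å, in the final form 2.07 Å. Does C2-C4 keep its alkene length? C2-C4 passes from 1.38 Å in the starting form to 1.42 Å at the top of the barrier and to 1.49 Å in the final form. Do the phosphorus ligands respond as well? Rh1-P6 goes from 2.38 Å in the starting form to 2.33 Å at the top of the barrier and to 2.24 Å in the final form. Rh1-P3 stands at 2.32 Å at the top of the barrier, against 2.28 Å in the starting form and 2.38 Å in the final form.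

Now the energies. OrbMol v2 was fitted to ωB97M-V/def2-TZVPD; a small network taught at this level on like steps corrected its electronic energies. Electronic energies contain no zero-point energy, while a hydrogen moves in this step. Barriers start from the starting minimum, as gas-phase electronic energy. The path runs through a saddle point 2.3 kcal/mol above the start. The path started from a single starting conformer. Is the end downhill of the start? The end lies 3.0 kcal/mol below the start. How far can these numbers be trusted? In one direction, forward or back, the barrier is near the error of the method.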